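`N#Cc1ccc([N:7]=[N+:6]=[N-:1])cc1.NC(=O)[CH:4]=[CH2:5]`

Which bonds have to be made and broken when N7 and N1 of this azide meet C5 and C4 of this alkene, and how high is the barrier?

The bonds in question can be read off the drawing: `N#Cc1ccc([N:7]=[N+:6]=[N-:1])cc1.NC(=O)[CH:4]=[CH2:5]>>N#Cc1ccc([N:7]2[N:6]=[N:1][C@H:4](C(N)=O)[CH2:5]2)cc1`.

The step drawn here, read from left to right, is a 1,3-dipolar cycloaddition of an azide to an alkene.

Two bonds form: N7-C5 and N1-C4. No bond breaks outright. N7-N6 drops to a single bond, and C5-C4 drops to a single bond. N6-N1 is drawn as a double bond on both sides of the arrow.

Now the two molecules. The left-hand one is an aryl azide, a chain of three nitrogen atoms. N7 is the end of the chain joined to a benzene ring, N6 is the middle atom with a formal positive charge, and N1 is the free end with a formal negative charge. The benzene ring carries a cyano group para to N7. The second molecule is acrylamide, with its carbon-carbon double bond between C4 and C5. C4 bears one hydrogen and the primary amide group, and C5 is a methylene end with two hydrogens.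

The drawing pairs the ends this way: N7, with its aryl group, meets the methylene end C5, and the free end N1 meets C4, the carbon with the amide group. At the saddle point the reacting atoms N7, N6, N1, C4 and C5 form a ring of five atoms, with the amide carbonyl group s-cis to the C4-C5 double bond.

The product holds a new five-membered triazoline ring, and the formal charges of the azide are gone. N7 keeps its aryl group, and C4 keeps its hydrogen and amide group as a new stereocentre, drawn in one configuration.

On geometries from B3LYP-D3(BJ)/def2-SVP throughout: electronic energies in the gas phase, with barriers from the separated molecules. The barrier of this step: 9.8 kcal/mol at B3LYP-D3(BJ)/def2-SVP; 13.5 kcal/mol at B3LYP-D3(BJ)/def2-TZVP; the move, +3.7 kcal/mol. Among the 443 steps of its class computed alike the median move is +4.2 kcal/mol; between +3.4 kcal/mol and +5.3 kcal/mol lie eight of ten: this step lies inside that span. The barrier at B3LYP-D3(BJ)/def2-SVP with the class's median added came within 1.1 kcal/mol of the barrier at B3LYP-D3(BJ)/def2-TZVP in eight of ten or more of these steps: allow for as much on a next step of the class. Tried on this step: 14.0 kcal/mol expected, 13.5 kcal/mol found at B3LYP-D3(BJ)/def2-TZVP: off by 0.5 kcal/mol, inside the allowance.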